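What can be read off the drawing before any energy is asked for? In `C=CC[N+:9](=[CH2:8])[O-:6]` the nitrogen N9 carries an allyl group, a terminal methylene C8 and the oxygen O6. In `N#CC[CH:1]=[CH2:2]` the alkene carbon C1 bears a cyanomethyl group, and C2 is an unsubstituted end. The product `C=CC[N:9]1[CH2:8][CH2:2][C@H:1](CC#N)[O:6]1` is a five-membered ring. Two bonds are needed to get there: C8-C2 forms and O6-C1 forms.

How high should the climb be? The forecaster reasoned that the cyano group is insulated from the alkene by a methylene and would do little to the reactivity. It thought the allyl group on nitrogen a spectator, so that the barrier should be that of a simple pair and should come from distorting both partners. For the reaction energy, the forecaster argued that trading two pi bonds for two sigma bonds should release energy, tempered in the forecaster's view by what the nitrone gives up on ring closure.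

An energy means nothing until its convention is fixed: what follows is electronic energy at ωB97M-V/def2-TZVP on geometries from B3LYP-D3(BJ)/def2-SVP in the gas phase wherever nothing else is named, with each barrier counted from the separated molecules. For the endo saddle point, a ring of five reacting atoms, the calculation gives a barrier in electronic energy above the separated molecules at ωB97M-V/def2-TZVP//B3LYP-D3(BJ)/def2-SVP in the gas phase that comes to 9.6 kcal/mol. On the height: the blind forecast of 15.5 kcal/mol for the barrier in electronic energy above the separated molecules at ωB97M-V/def2-TZVP//B3LYP-D3(BJ)/def2-SVP in the gas phase came out 5.9 kcal/mol too high. The two sides of the equation are linked by a reaction energy in electronic energy between the separate, relaxed molecules of the two sides at ωB97M-V/def2-TZVP//B3LYP-D3(BJ)/def2-SVP in the gas phase that comes to -39.0 kcal/mol. The blind forecast of -26.0 kcal/mol for the reaction energy in electronic energy between the separate, relaxed molecules of the two sides at ωB97M-V/def2-TZVP//B3LYP-D3(BJ)/def2-SVP in the gas phase came out 13.0 kcal/mol too high.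

Which kind of energy is meant? With vibrations at rest included, one finds a barrier in electronic energy with zero-point energy above the separated molecules at ωB97M-V/def2-TZVP//B3LYP-D3(BJ)/def2-SVP in the gas phase that comes to 11.5 kcal/mol. The next kind is a barrier in enthalpy above the separated molecules at ωB97M-V/def2-TZVP//B3LYP-D3(BJ)/def2-SVP in the gas phase that comes to 10.7 kcal/mol. Then comes a barrier in free energy (harmonic, 1 atm) above the separated molecules at ωB97M-V/def2-TZVP//B3LYP-D3(BJ)/def2-SVP in the gas phase that comes to 24.2 kcal/mol. How are the softest vibrations handled? In the treatment after Grimme each vibration's entropy lies between that of a harmonic oscillator and that of a free rotor, closer to the rotor the softer the vibration, while zero-point energy and enthalpy stay harmonic. That treatment yields a barrier in free energy (low modes after Grimme, 1 atm) above the separated molecules at ωB97M-V/def2-TZVP//B3LYP-D3(BJ)/def2-SVP in the gas phase that comes to 25.0 kcal/mol. Changing the standard state as well leaves a barrier in free energy (low modes after Grimme, 1 M) above the separated molecules at ωB97M-V/def2-TZVP//B3LYP-D3(BJ)/def2-SVP in the gas phase that comes to 23.1 kcal/mol.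

From where is the count taken? The two partners can form a complex, and from that zero the same saddle point shows a barrier in electronic energy above the complex of the two partners at ωB97M-V/def2-TZVP//B3LYP-D3(BJ)/def2-SVP in the gas phase that comes to 18.2 kcal/mol.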